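The step to read is `[H]/N=[CH:8]\[CH2:2][C:9](C)(N)[NH2:3]>>C[C:9](N)=[CH2:2].[H]/N=[CH:8]\[NH2:3]`. A carbon-nitrogen bond forms, a carbon-carbon bond breaks, a carbon-nitrogen bond breaks and a carbon-carbon single bond becomes a double bond: this step and the other members of its class, steps that start from one molecule, taken from two public data sets and computed anew, share this pattern of bonds. Membership goes by the changing bonds and by which of them share an atom, not by what else the molecule bears; the largest member has 10 non-hydrogen atoms.

N3-C8 forms, C2-C8 breaks, C9-N3 breaks and C9-C2 rises to a double bond. Now to what carries those bonds. The starting material is one open-chain molecule, and its backbone is three carbons in a row: C8, C2, C9. C8 is an imine carbon: it holds one hydrogen and a double bond to a nitrogen that has a hydrogen of its own. C2 is a plain methylene between the other two. C9 holds no hydrogen at all; its four neighbours are C2, a methyl group and two amino groups, and N3 is the nitrogen of one of those amino groups, with two hydrogens on it. Walking along the chain, N3 lies three bonds from C8, through C9 and C2. At the saddle point the reacting atoms N3, C8, C2 and C9 form a ring of four atoms. One molecule goes in and two come out. One product is an enamine: C9 now bears the methyl group, the other amino group and a double bond to C2, which is a terminal methylene. The other is a formamidine: C8 bears its hydrogen, the imine nitrogen and N3 as an amino group.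

Geometries from B3LYP-D3(BJ)/def2-SVP; on them electronic energies in the gas phase, barriers from the minimum at the reactant end of the path. The barrier of this step: 60.6 kcal/mol at B3LYP-D3(BJ)/def2-SVP; 65.0 kcal/mol at ωB97M-V/def2-TZVP; the move, +4.4 kcal/mol. For that change the class's median is +3.8 kcal/mol over 419 steps computed alike; eight of ten lie between +0.7 kcal/mol and +7.7 kcal/mol; this step lies inside that span. The class's median move, +3.8 kcal/mol, is smaller than the allowance, so it is the allowance that counts; for a next step of this class computed alike, add the class's median to its barrier at B3LYP-D3(BJ)/def2-SVP and allow 3.9 kcal/mol either way for the barrier at ωB97M-V/def2-TZVP: it held in eight of ten or more of these steps. 4.4 kcal/mol is this step's miss with nothing added, 0.6 kcal/mol its miss with the median added (60.6 kcal/mol gives 64.4 kcal/mol, against 65.0 kcal/mol at ωB97M-V/def2-TZVP); the second is within the allowance. This step is one of the 419 steps counted.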